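`[CH:7]#[CH:3].COC(=O)c1ccc([S:6][OH:4])cc1>>COC(=O)c1ccc([S@:6]([CH:3]=[CH2:7])=[O:4])cc1`

`[CH:7]#[CH:3].C1CC([S:6][OH:4])C1>>C1CC([S@:6]([CH:3]=[CH2:7])=[O:4])C1`

Each of the two reactions drawn here, read from left to right, is a syn addition of a sulfenic acid to an alkyne over five centres, giving the vinyl sulfoxide.

In both reactions the alkyne is ethyne, whose carbons C3 and C7 each carry one hydrogen, and the reacting unit of the other molecule is the sulfenic acid function, with S6 bonded to O4 and O4 bonded to H4. The bond changes are identical for the two members: C3-S6 forms, C7-H4 forms, and O4-H4 breaks. C7-C3, a triple bond in ethyne, is drawn as a double bond in the product, and the sulfur-oxygen link, single in the acid, is drawn double there.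

The one group that differs is the substituent on sulfur. In the 4-(methoxycarbonyl)phenyl member it is a benzene ring joined through one ring carbon, with a methyl ester at the ring position opposite that carbon. The cyclobutyl member carries a saturated ring of four carbon atoms, joined through one of them. Either group is attached directly to S6, an atom that gains a bond in the reaction. Each product is a vinyl sulfoxide: S6 bears O4, its group from the acid and a vinyl unit through C3, and C7 is the methylene end of that unit, holding the former H4.

Each structure is the one optimised at B3LYP-D3(BJ)/def2-SVP, whatever the level of its energy; a barrier means, for both members, the height above the separated molecules; every barrier below is an electronic energy in the gas phase; gaps of 1.0 kcal/mol or less are left uncalled.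

At B3LYP/def2-SVP the calculation gives 13.6 kcal/mol for the 4-(methoxycarbonyl)phenyl member and 12.6 kcal/mol for the cyclobutyl member; the gap, 1.0 kcal/mol, is too close to call.

The 4-(methoxycarbonyl)phenyl member comes to a barrier of 8.6 kcal/mol at B3LYP-D3(BJ)/def2-SVP, the cyclobutyl member to one of 7.5 kcal/mol; the cyclobutyl member's is the lower by 1.1 kcal/mol.

Going from B3LYP/def2-SVP to B3LYP-D3(BJ)/def2-SVP, the barrier of the 4-(methoxycarbonyl)phenyl member moves by -5.0 kcal/mol, that of the cyclobutyl member by -5.1 kcal/mol; the cyclobutyl member's barrier less the 4-(methoxycarbonyl)phenyl member's makes a gap of -1.0 kcal/mol before the change and of -1.1 kcal/mol after, a move of 0.1 kcal/mol.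

Among 212 counted pairs that 169 reactions of the class form, the median size of a barrier's move is 6.9 kcal/mol, that of a gap's move 0.5 kcal/mol; 1.2 kcal/mol or less holds for eight of ten gaps; 98 of the pairs have a gap that is called at B3LYP/def2-SVP: at B3LYP-D3(BJ)/def2-SVP the order is kept in 79 of these, turned round in none and too close to call in 19; this pair is among those counted.

With a further pair of the class in view, the gap at B3LYP-D3(BJ)/def2-SVP is usually found within 1.2 kcal/mol of the gap at B3LYP/def2-SVP; a barrier by itself moves by 6.9 kcal/mol in the median, at least twice as far as a gap (0.5 kcal/mol); these numbers are on the change of level alone, not on how true either level is.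

With 0.1 kcal/mol, the move of this pair's gap lies within the 1.2 kcal/mol that eight of ten keep; and an order that cannot be called at B3LYP/def2-SVP is called at B3LYP-D3(BJ)/def2-SVP: the lower barrier is the cyclobutyl member's.

How often such an estimate holds was counted on some computed cases of the class; for further cases it may hold less often.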